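`C/[N:4]=[CH:6]/[CH:8]=[C:9](/c1ccco1)[O:7][SiH:5](C)C`

A methyl group sits on N4 and a silyl group sits on O7 in the reaction `C/[N:4]=[CH:6]/[CH:8]=[C:9](/c1ccco1)[O:7][SiH:5](C)C>>C[N:4](/[CH:6]=[CH:8]\[C:9](c1ccco1)=[O:7])[SiH:5](C)C`. The step drawn here, read from left to right, is a 1,5-shift of a silyl group from oxygen to nitrogen. The silicon atom Si5 carries one hydrogen and two methyl groups, and these three substituents stay on it throughout the drawn change. The reactant is a neutral molecule whose open-chain backbone has an imine at one end and a silyl enol ether at the other. N4 is double-bonded to C6, and across that double bond the methyl group on N4 and C8 stand trans. C6 and C8 each bear one hydrogen and are joined by a single bond. C8 is double-bonded to C9, and across this double bond C6 and O7 stand cis. C9 carries O7 and a furan ring, attached through the ring carbon next to the ring oxygen; that ring has five atoms, and none of its bonds stands among those that change. The path from O7 to N4 runs through C9, C8 and C6. The N4-Si5 bond forms and the O7-Si5 bond breaks. Along the chain, double and single bonds trade places: C6-C8 rises to a double bond, C9-O7 rises to a double bond, N4-C6 drops to a single bond and C8-C9 drops to a single bond. The product is a ketone at C9, with O7 as its carbonyl oxygen, and an enamine in which N4 bears the methyl group, Si5 and C6. Across the new double bond between C6 and C8, N4 and C9 stand cis. Both barriers are electronic energies in the gas phase, counted from the reactant at its lowest located minimum, on geometries from B3LYP-D3(BJ)/def2-SVP. This step's barrier reads 5.8 kcal/mol at B3LYP-D3(BJ)/def2-SVP and 6.1 kcal/mol at ωB97M-V/def2-TZVP, a move by +0.3 kcal/mol. The 45 steps of its class computed alike show 0.0 kcal/mol in the median for that change, eight of ten between -0.7 kcal/mol and +1.3 kcal/mol: this step lies inside that span. A small median move, 0.0 kcal/mol: what counts on a next step of this class computed alike is the allowance, 1.3 kcal/mol around the barrier at B3LYP-D3(BJ)/def2-SVP with the median added: it held in eight of ten or more of these steps. This step's own sum, 5.8 kcal/mol, misses its barrier at ωB97M-V/def2-TZVP by 0.3 kcal/mol: within the allowance; taken as it is, the barrier at B3LYP-D3(BJ)/def2-SVP misses that at ωB97M-V/def2-TZVP by 0.3 kcal/mol; this step is itself among the 45 steps counted.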